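What does the forecaster have in front of it? It sees the drawn structures and the bonds that change; it sees no number of the calculation. Let us put the reaction on the board as drawn: `c1(C[C@H]2[C@H](CCc3ccc(cc32)CNS(=O)(CCC)=O)[N:4](CCC[CH2:9][Br:7])C)ccccc1>>c1ccccc1C[C@@H]1c2cc(ccc2CC[C@@H]1[N+:4]1([CH2:9]CCC1)C)CNS(=O)(=O)CCC.[Br-:7]`.

The step is a displacement of bromide by an amine of the same chain, which closes a ring.

In the reactant, N4 bears a methyl group, a ring carbon and a chain whose terminal carbon C9 bears Br7. The product is drawn with a five-membered ring holding a positively charged nitrogen, and a bromide ion beside it. N4-C9 forms and C9-Br7 breaks.

Now let us follow the forecaster's thinking, slowly. The forecaster reasoned that a neutral amine and a neutral alkyl bromide become a cation and an anion. It expected charge to separate and the transition state to be late. It reasoned that the ions would hold together by mutual attraction only with much of the carbon-bromine cleavage done. It judged the amine a strong nucleophile, bromide a good leaving group and C9 an unhindered primary center. The forecaster thought the short tether would bend N4, C9 and Br7 off a straight line, and it judged N4 fairly hindered. The forecaster inferred one figure for the barrier from these points. The forecaster expected C9-Br7 to be stretched well beyond its normal length and N4-C9 to be fairly advanced at the saddle point.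

We turn to the calculation.

Energies and geometries rest on a neural network potential named OrbMol v2.

For the energies further down, the measure is gas-phase free energy (low modes treated after Grimme, at 298 K and 1 atm), from the starting minimum, unless said otherwise.

Take the bond that breaks. The reactant has C9-Br7 at 1.95 Å at the path's start. The saddle point has C9-Br7 measuring 2.54 Å in the transition structure. The forecast of 2.55 Å for C9-Br7 turned out 0.01 Å too long.

The new bond is next. The optimised structure has an N4-C9 distance of 2.02 Å at the saddle. The forecast of 2.03 Å for N4-C9 proved 0.01 Å too long. The closed ring shows an N4-C9 separation of 1.53 Å in the path's last minimum.

For the next two values, bond orders are Wiberg values, by GFN2-xTB. We count a bond order of 0.35 for N4-C9 at the saddle beside a bond order of 0.52 for C9-Br7.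

Now the energies, and we take them one at a time. The step carries a reaction energy of 9.7 kcal/mol from the first minimum to the last, with the products still together as an ion pair. Last comes a barrier of 26.3 kcal/mol. The blind guess of 25.0 kcal/mol for the barrier proved 1.3 kcal/mol too low. The barrier belongs to a single initial conformer. The potential imitates ωB97M-V in def2-TZVPD. The uphill reaction energy belongs to the gas phase. A polar solvent stabilises the ammonium and bromide ions, and there such a ring closure runs downhill.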